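`N#CC[N:7]=[N+:6]=[N-:8].COC(=O)C[C:4]#[CH:1]>>COC(=O)C[c:4]1[n:7](CC#N)[n:6][n:8][cH:1]1`

`Clc1ccc([N:7]=[N+:6]=[N-:8])cc1.COC(=O)C[C:4]#[CH:1]>>COC(=O)C[c:4]1[n:7](-c2ccc(Cl)cc2)[n:6][n:8][cH:1]1`

Read from left to right, both reactions drawn here are of one class: each is a 1,3-dipolar cycloaddition of an azide to an alkyne.

The single change between the two structures is the group on N7: the cyanomethyl member has a methylene carrying a cyano group there, and the 4-chlorophenyl member has a benzene ring with chlorine on the carbon opposite the one bonded to N7. Both azides have a chain of three nitrogens, N7 bonded to N6 and N6 to the end nitrogen N8, with the formal plus charge on N6 and the formal minus charge on N8. The alkyne partner is one and the same molecule in both reactions. C1 is the end carbon of its triple bond and carries a hydrogen; C4, the other carbon of that triple bond, carries a methylene that leads to a methyl ester. Two bonds form in both members, N7-C4 and N8-C1, and the drawing shows none breaking. The changed group sits directly on N7, an atom that gains a bond. Each product is a five-membered ring of three nitrogens and two carbons, a triazole. Going round the ring, the atoms run N7, N6, N8, C1, C4. The methylene with its ester sits on C4, next door to the changed group on N7, and C1 keeps its hydrogen.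

Either member's barrier starts from the separated molecules; one set of geometries, from B3LYP-D3(BJ)/def2-SVP, serves both levels; the barriers are given in electronic energy, in the gas phase; no lower barrier is named where the two lie within 1.0 kcal/mol. The cyanomethyl member comes to a barrier of 8.7 kcal/mol at B3LYP-D3(BJ)/def2-SVP, the 4-chlorophenyl member to one of 10.1 kcal/mol: the two lie 1.4 kcal/mol apart, and the cyanomethyl member has the lower barrier. The barriers at B3LYP-D3(BJ)/def2-TZVP are 13.4 kcal/mol for the cyanomethyl member and 14.6 kcal/mol for the 4-chlorophenyl member; between the two lies a gap of 1.2 kcal/mol, the cyanomethyl member being the lower. With the change of level the cyanomethyl member's barrier moves by +4.7 kcal/mol and the 4-chlorophenyl member's by +4.5 kcal/mol; the 4-chlorophenyl member's barrier less the cyanomethyl member's makes a gap of +1.4 kcal/mol before the change and of +1.2 kcal/mol after, a move of 0.2 kcal/mol. Among 697 counted pairs that 504 reactions of the class form, the median size of a barrier's move is 3.9 kcal/mol, that of a gap's move 0.3 kcal/mol; 0.7 kcal/mol or less is the move of eight gaps in ten; of the 370 pairs with a called gap at B3LYP-D3(BJ)/def2-SVP the order is the same at B3LYP-D3(BJ)/def2-TZVP for 296, the other way round for 1 and too close to call for 73; this pair is one of those counted. Where a further pair of the class comes in, the gap at B3LYP-D3(BJ)/def2-TZVP is usually found within 0.7 kcal/mol of the gap at B3LYP-D3(BJ)/def2-SVP; the barriers themselves move at least twice as far: 3.9 kcal/mol in the median against 0.3 kcal/mol; these numbers leave aside how near either level comes to the truth. This pair's own move of the gap, 0.2 kcal/mol, lies within the 0.7 kcal/mol that covers eight cases of ten; the order of the two holds, with the cyanomethyl member the lower at B3LYP-D3(BJ)/def2-SVP as at B3LYP-D3(BJ)/def2-TZVP.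

How often such an estimate holds was counted on some computed cases of the class; for further cases it may hold less often.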